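`[H]/N=[C:4](\C)[C:6](C)(C)[C-:7]=[NH2+:2]`

A: The forecaster reasoned that the formally anionic C7 would act as a nucleophile. It sits beside the quaternary C6, which carries two methyl groups and the imine carbon C4.

B: Put the structure down, so that we talk about the same atoms.

A: The reactant is `[H]/N=[C:4](\C)[C:6](C)(C)[C-:7]=[NH2+:2]` and the product is `[H]/N=[C:4](\C)[C:7]([NH2:2])=[C:6](C)C`. As drawn, C7-C4 forms and C4-C6 breaks. The imine carbon moves from one carbon to its neighbour, and the three reacting atoms make a three-membered ring at the transition state. The formal charges on C7 and N2 are gone in the product.

B: What did the forecaster make of the energetics?

A: The forecaster argued that C4 should be electrophilic and could accept electron density in a three-centre arrangement. It thought that the neutral product would be the more stable side, so the step should release energy. The forecaster concluded that the barrier would be small, since the attacking carbon should already stand next to its target.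

B: And the geometry of the saddle point?

A: The forecaster inferred that a transition state of such a step should look like the reactant. It expected C4-C6 to be stretched only a short way from a single bond, while C7-C4 should still be long. The forecaster pictured C4 bridging the two carbons unsymmetrically, and it guessed an early transition state.

B: Then the geometry. Where do the two bonds start and finish?

A: The calculation gives C4-C6 at 1.54 Å at the reactant end of the path, and for the new bond it gives C7-C4 at 1.49 Å at the product end of the path. At the saddle point itself, C7-C4 at the transition state, 1.74 Å, is shorter than C4-C6, 1.80 Å.

B: How far have the bond orders moved there?

A: A word on definitions: bond orders are Wiberg bond orders in the IAO basis and charges are IAO charges, at B3LYP-D3(BJ)/def2-SVP. The calculation gives a C7-C4 bond order of 0.60 at the transition state and a C4-C6 bond order of 0.55. On the whole, the two forming and breaking bonds have made 50% of their change in bond order on average. As for the course of the path, along the path the bonds change in one stage.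

B: Does C7 keep its charge on the way?

A: The calculation gives a charge of -0.17 e on C7 at the reactant end of the path, and then a charge of -0.08 e on C7 at the transition state.

B: Now the energies. What convention?

A: For these, what follows is electronic energy at ωB97M-V/def2-TZVP on geometries from B3LYP-D3(BJ)/def2-SVP in the gas phase wherever nothing else is named, with each barrier counted from the minimum at the reactant end of the path. The calculation gives a reaction energy of -32.1 kcal/mol in electronic energy between the minima at the two ends of the path at ωB97M-V/def2-TZVP//B3LYP-D3(BJ)/def2-SVP in the gas phase.

B: And the climb?

A: It comes out as a barrier of 31.2 kcal/mol in electronic energy above the minimum at the reactant end of the path at ωB97M-V/def2-TZVP//B3LYP-D3(BJ)/def2-SVP in the gas phase.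

B: Go through the guesses one at a time. The height?

A: On that, the blind forecast of 12.0 kcal/mol for the barrier in electronic energy above the minimum at the reactant end of the path at ωB97M-V/def2-TZVP//B3LYP-D3(BJ)/def2-SVP in the gas phase came out 19.2 kcal/mol too low.

B: The place of the saddle point along the path?

A: There, the blind forecast that the transition state would be early does not hold: the saddle point is central.

B: The forming bond?

A: For its length, the blind forecast of 2.05 Å for C7-C4 at the transition state came out 0.31 Å too long.

B: And the breaking one?

A: For that one, the forecast of 1.85 Å for C4-C6 came out 0.05 Å too long, which counts as a hit.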